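Good morning, everyone; take your pen and look closely at the two molecules on the board.

On the left you have `C=C[N:3]=[N+:1]=[N-:4]`. A vinyl group sits on N3. N1 is the central nitrogen of the chain, and it carries the formal plus charge. N4 is the terminal nitrogen, and it carries the formal minus charge. On the right you have `C[C:2]#[C:6]C1CCC1`. Its triple bond joins C2 and C6. C2 carries a methyl group, and C6 carries a cyclobutyl group. That group is a four-membered ring of carbons. Now here is the whole step as drawn: `C=C[N:3]=[N+:1]=[N-:4].C[C:2]#[C:6]C1CCC1>>C=C[n:3]1[n:1][n:4][c:2](C)[c:6]1C1CCC1`. As drawn, from left to right, this step is a 1,3-dipolar cycloaddition of an azide to an alkyne.

What can you read off the right-hand side? The product holds a five-membered ring. Walk around it and you pass N3, N1, N4, C2 and C6. Two bonds form: N3-C6 and N4-C2. So each end of the nitrogen chain finds one carbon of the triple bond, and N1 stays between N3 and N4. Which groups end up as neighbours? The vinyl group on N3 stands next to the cyclobutyl group on C6, and the methyl group on C2 stands next to N4.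

To follow this along the path you need energies and bond orders, so here are our conventions. Here the level is B3LYP-D3(BJ)/def2-SVP in the gas phase, energies are told in electronic energy and a barrier is measured from the complex of the two partners, save where something else is named. Bond orders are Wiberg bond orders in the IAO basis.

Put your eye on N3-C6 and N4-C2. At 1% of the stretch of the path in which the bonds change, the electronic energy at B3LYP-D3(BJ)/def2-SVP in the gas phase is 13.9 kcal/mol above the complex of the two partners, with N3-C6 at 2.50 Å (bond order 0.06), N4-C2 at 2.53 Å (0.07).

Where does the transition state lie? The transition state comes at 29% of the stretch of the path in which the bonds change.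

How high does it stand? The calculation finds a 20.0 kcal/mol barrier in electronic energy above the complex of the two partners at B3LYP-D3(BJ)/def2-SVP in the gas phase. Beside it stands a 24.7 kcal/mol barrier in electronic energy above the complex of the two partners at ωB97M-V/def2-TZVP//B3LYP-D3(BJ)/def2-SVP in the gas phase.

And how far have the forming bonds come at that saddle point? At the transition state the two forming bonds stand, on average, at 22% of their change in bond order; under 40% counts as early and over 60% as late, so it is early; the per cent of the stretch measures something else, the place on the way.

Along the path the bonds change in one stage. Now turn once again to N3-C6 and N4-C2. At 98% of the stretch of the path in which the bonds change, the electronic energy at B3LYP-D3(BJ)/def2-SVP in the gas phase is 42.5 kcal/mol below the complex of the two partners, with N3-C6 at 1.49 Å (bond order 1.12), N4-C2 at 1.38 Å (1.25).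

The point at 98% of that stretch is not the path's end: its energy stands 20.5 kcal/mol above the minimum at the product end of the path. The calculation gives a reaction energy of -63.0 kcal/mol in electronic energy between the minima at the two ends of the path at B3LYP-D3(BJ)/def2-SVP in the gas phase.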